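The groups on and next to the reacting atoms can be read from the drawing, `c1[n:4]c2ccn(c2cc1)C1C(=O)NC(=O)C=1c1c2ccccc2[nH]c1.[CH3:1][Br:6]>>c1c[n+:4]([CH3:1])c2c(c1)n(C1=C(c3c4ccccc4[nH]c3)C(NC1=O)=O)cc2.[Br-:6]`. The substrate holds a fused pair of rings, one six-membered and one five-membered, each with one nitrogen. N4 is the ring nitrogen that bears no substituent; its two neighbours are ring carbons, one of them a fusion atom. The other ring nitrogen carries an imide ring, and the carbon-carbon double bond of that imide ring also bears an indole unit. On the other partner, C1 carries three hydrogens and Br6, and no carbon.

The drawing shows a substitution of halide by the ring nitrogen of a pyridine-type ring.

N4-C1 forms and C1-Br6 breaks; the product side shows a positive formal charge on N4 and a bromide ion. The drawing touches no bond to the imide ring or the indole unit.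

Two terms need fixing for what comes next: the charges and the Wiberg bond orders come from GFN2-xTB. How long are the two reacting bonds at the saddle point, and what are their bond orders? Which partner gives up electrons? How high is the barrier?

For reference, the optimised structures have C1-Br6 at 1.94 Å at the start of the path, and N4-C1 at 1.47 Å at the product end. Set against these, the calculation has 1.90 Å for N4-C1 and 2.49 Å for C1-Br6 at the saddle. The same picture carries an N4-C1 bond order of 0.45 and a C1-Br6 bond order of 0.47. On the question of electrons, the substrate has given up charge at the saddle point, and the bromomethane has taken up charge at the transition state.

That leaves the height of the step. On the energy, barriers count from the separate molecules, in gas-phase electronic energy, where nothing else is named. The origin of both energies and geometries is OrbMol v2 (a neural network potential). This step has a 24.9 kcal/mol barrier. One initial conformer lies behind the barrier. The potential stands in for ωB97M-V with def2-TZVPD.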